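Methoxy member: `CC(C)(C)[N+:1](=[CH2:3])[O-:7].CO[C:6]#[CH:8]>>CO[C:6]1=[CH:8][O:7][N:1](C(C)(C)C)[CH2:3]1`
Methyl member: `CC(C)(C)[N+:1](=[CH2:3])[O-:7].C[C:6]#[CH:8]>>CC(C)(C)[N:1]1[CH2:3][C:6](C)=[CH:8][O:7]1`

The two reactions drawn here belong to one class: read from left to right, each is a 1,3-dipolar cycloaddition of a nitrone to an alkyne.

Same in both: the nitrone. N1 carries a tert-butyl group and the formal plus charge, O7 carries the formal minus charge, and C3 is a methylene end double-bonded to N1. The partner in each case is a terminal alkyne, with C6 triple-bonded to C8 and a hydrogen on C8. Two bonds form in both reactions: C3-C6 and O7-C8. No bond breaks as drawn. C3-N1 drops to a single bond, C6-C8 goes from a triple bond to a double bond, and the formal charges on N1 and O7 are gone in the product. What differs is the group on C6: the methoxy member has a methoxy group there, joined through its oxygen, and the methyl member has a methyl group. That group sits directly on a reacting atom, the alkyne carbon that gains the new bond to C3. Each product is a five-membered ring running O7, N1, C3, C6, C8 and back to O7, with the tert-butyl group still on N1 and the varied group still on C6.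

One set of geometries, from B3LYP-D3(BJ)/def2-SVP, serves both levels; electronic energy and the gas phase hold for every barrier here; for either member a barrier is the height above the separated molecules; which barrier is the lower is said only for gaps over 1.0 kcal/mol.

At B3LYP-D3(BJ)/def2-SVP one finds a barrier of 8.7 kcal/mol for the methoxy member and of 11.3 kcal/mol for the methyl member: the methoxy member has the lower one, by 2.6 kcal/mol.

At ωB97M-V/def2-TZVP the calculation gives 13.7 kcal/mol for the methoxy member and 16.2 kcal/mol for the methyl member; the gap is 2.5 kcal/mol, and the lower barrier is the methoxy member's.

With the change of level the methoxy member's barrier moves by +5.0 kcal/mol and the methyl member's by +4.9 kcal/mol; the gap, the methyl member's barrier less the methoxy member's, goes from +2.6 kcal/mol to +2.5 kcal/mol: a move of 0.1 kcal/mol.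

For the 258 pairs counted in this class, which 264 reactions make up, a gap moves by 0.5 kcal/mol in the median where a barrier moves by 4.9 kcal/mol (sizes alone), and by 1.0 kcal/mol or less in eight pairs of ten; among the 180 pairs with a called gap at B3LYP-D3(BJ)/def2-SVP the order is the same at ωB97M-V/def2-TZVP for 148, the other way round for 1 and too close to call for 31; this pair is among those counted.

For a further pair of this class, the gap at B3LYP-D3(BJ)/def2-SVP stands for the gap at ωB97M-V/def2-TZVP, give or take 1.0 kcal/mol in eight cases of ten; against a gap's 0.5 kcal/mol, a barrier's own median move is 4.9 kcal/mol: twice as much or more; none of these numbers says how accurate either level is.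

For this pair the gap's move is 0.1 kcal/mol: within the 1.0 kcal/mol of eight in ten; the methoxy member has the lower barrier at B3LYP-D3(BJ)/def2-SVP and at ωB97M-V/def2-TZVP alike: the order holds.

How often such an estimate holds was counted on some computed cases of the class; for further cases it may hold less often.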